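`C[C:7](=O)[O:6][N-:8][C:5](=[O:4])[C:9]1(C=O)CC1`

When someone quotes "the barrier" for a step like this one, which number do they actually mean?

Good question, and the answer begins with the molecule, so let us read it before any energy comes in. The molecule holds a three-membered carbon ring. C9 is a member of that ring and also bears a formyl group. Its remaining bond goes to the carbonyl carbon C5, which carries O4 as a double-bonded oxygen. C5 is joined to N8, the atom that bears the negative charge as drawn. N8 is joined to O6, and O6 carries an acetyl group through its carbonyl carbon C7. Now look at the step as drawn: `C[C:7](=O)[O:6][N-:8][C:5](=[O:4])[C:9]1(C=O)CC1>>C[C:7](=O)[O-:6].O=C[C:9]1([N:8]=[C:5]=[O:4])CC1`. As drawn, from left to right, this step is a Lossen rearrangement of an O-acyl hydroxamate anion to an isocyanate and a carboxylate ion. Compare the two sides atom by atom. C9-N8 forms, while C9-C5 and N8-O6 break, and C5-N8 rises to a double bond. O6 leaves with its acetyl group as `CC(=O)[O-]`, and everything else ends up in `[O:4]=[C:5]=[N:8][C:9]1(C=O)CC1`. The three-membered ring and the formyl group stay on C9 throughout.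

That gives us a few open questions. How high is the saddle point of this step? Does its height change when the same structures are given to another level of theory? What does the surrounding medium do to it? And where does the path end?

To answer them, we have to fix a convention: unless something else is named, barriers are counted from the reactant at its lowest located minimum and given in electronic energy, in a conductor-like polarizable continuum model of water, at ωB97M-V/def2-TZVP//B3LYP-D3(BJ)/ma-def2-SVP (with p functions on hydrogen); the geometries were optimised in that medium too. The calculation gives this saddle point a barrier of 33.3 kcal/mol at ωB97M-V/def2-TZVP//B3LYP-D3(BJ)/ma-def2-SVP (with p functions on hydrogen) in a conductor-like polarizable continuum model of water, in electronic energy, above the reactant at its lowest located minimum.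

Now hold the structures still and vary only the level that supplies the energy. The barrier in electronic energy above the reactant at its lowest located minimum in a conductor-like polarizable continuum model of water, always with the saddle point and the minima on both sides as optimised at B3LYP-D3(BJ)/ma-def2-SVP (with p functions on hydrogen), comes to 29.8 kcal/mol at B3LYP-D3(BJ)/ma-def2-SVP (with p functions on hydrogen), 27.4 kcal/mol at B3LYP-D3(BJ)/def2-TZVP, 34.7 kcal/mol at M06-2X/def2-TZVP, 32.4 kcal/mol at ωB97X-D/def2-TZVP and 33.3 kcal/mol at ωB97M-V/def2-TZVP.

The medium comes next, and three continuum media can be set side by side on the same structures. Start with the first: going from the gas phase to a conductor-like polarizable continuum model of dichloromethane at B3LYP-D3(BJ)/ma-def2-SVP (with p functions on hydrogen), both on the geometries optimised in a conductor-like polarizable continuum model of water, in electronic energy, lowers the barrier, counted from the reactant at its lowest located minimum, by 3.9 kcal/mol. Take the second: going from the gas phase to a conductor-like polarizable continuum model of acetonitrile at B3LYP-D3(BJ)/ma-def2-SVP (with p functions on hydrogen), both on the geometries optimised in a conductor-like polarizable continuum model of water, in electronic energy, lowers the barrier, counted from the reactant at its lowest located minimum, by 4.5 kcal/mol. Then comes the third: going from the gas phase to a conductor-like polarizable continuum model of water at B3LYP-D3(BJ)/ma-def2-SVP (with p functions on hydrogen), both on the geometries optimised in a conductor-like polarizable continuum model of water, in electronic energy, lowers the barrier, counted from the reactant at its lowest located minimum, by 4.6 kcal/mol.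

Last, we follow the path to its end. The step shows a reaction energy of -28.2 kcal/mol at ωB97M-V/def2-TZVP//B3LYP-D3(BJ)/ma-def2-SVP (with p functions on hydrogen) in a conductor-like polarizable continuum model of water, in electronic energy, between the minima at the two ends of the path. The path shows a reaction energy of -31.8 kcal/mol at B3LYP-D3(BJ)/ma-def2-SVP (with p functions on hydrogen) in a conductor-like polarizable continuum model of water, in electronic energy, between the minima at the two ends of the path.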